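A forecaster's first thought on seeing `CC(=O)[C:5]([C:10](C)=[O:8])=[C:7]=[O:2].[CH2:9]=[O:3]>>CC(=O)[C:5]1=[C:10](C)[O:8][CH2:9][O:3][C:7]1=[O:2]` would go to the ketene carbon C7. As drawn, from left to right, this step is a [4+2] cycloaddition of an alpha-oxoketene with a carbonyl compound to a 1,3-dioxin-4-one. Partner A is `CC(=O)[C:5](=[C:7]=[O:2])[C:10](C)=[O:8]`, which bears O2, C5, C7, O8 and C10, and partner B is `[CH2:9]=[O:3]`, which bears O3 and C9. In partner A, C5 bears an acetyl group and links C7 to C10. C10 bears a methyl group and the oxygen O8, and C7 bears the oxygen O2. The product as drawn holds a six-membered ring. Two bonds form, O8-C9 and C7-O3. C10-C5 rises to a double bond, while O8-C10, C5-C7 and C9-O3 each drop to a single bond.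

The forecaster reasoned that C7 was strongly electrophilic. The forecaster argued that the second acetyl group on C5 made it more so, because that group would pull electron density out of the cumulated system. The forecaster judged O3 a good nucleophile toward such a carbon. The C7-O3 distance should therefore be short at the transition state. The attack of O8 on C9 was thought to trail, so the O8-C9 distance should stay much longer. The forecaster reasoned that two acyl groups on the ketene and a reactive carbonyl partner would bring the barrier down. The forecaster guessed one figure for that barrier and one distance for each new bond. The forecaster expected the ketene geometry to be only partly bent. One new bond would look well advanced and the other hardly begun, and the forecaster concluded that the structure as a whole would sit midway between reactants and product. The forecaster expected a central transition state.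

The calculation comes next, and the shape of the route opens it. The path has a single stage. The optimised saddle point holds a C7-O3 distance of 2.08 Å at the transition state. The forecast of 1.95 Å for C7-O3 came out 0.13 Å too short, which counts as a hit. The other new bond appears in this structure with an O8-C9 distance of 2.11 Å. The forecast of 2.45 Å for O8-C9 came out 0.34 Å too long. The closed ring carries a C7-O3 distance of 1.38 Å at the product end of the path and an O8-C9 distance of 1.42 Å.

Distances alone leave open how much bonding has developed at the saddle point. By bond order is meant the Wiberg bond order in the IAO basis, by charge the IAO charge, at B3LYP-D3(BJ)/def2-SVP. The bond order of O8-C9 at the transition state, 0.21, and that of C7-O3, 0.22, are about the same. Within partner A, the saddle point has a bond order of 1.38 for C5-C7 at the transition state, a bond order of 1.12 for C10-C5 and a bond order of 1.66 for O8-C10. The ketene oxygen appears with a bond order of 2.09 for C7-O2, and the carbonyl group of partner B with a bond order of 1.70 for C9-O3. The charge on each partner can be read at this geometry as well, with a net charge of -0.02 e on partner A at the transition state and a net charge of 0.02 e on partner B at the transition state. How far has the structure travelled along the path? On average the two forming bonds stand at 21% of their change in bond order at the transition state. At the transition state, O8-C9 and C7-O3 are about equally far along. The guess that one would be well advanced and the other hardly begun therefore overstated the gap between them. The blind forecast that the transition state would be central does not hold: this is an early transition state.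

Energy is the remaining question. Barriers are counted from the separated molecules; unless something else is named they are given in electronic energy, in the gas phase, at ωB97M-V/def2-TZVP//B3LYP-D3(BJ)/def2-SVP. Reshaping the two molecules comes at a cost, and the electronic distortion energy of partner B at B3LYP-D3(BJ)/def2-SVP in the gas phase, 1.9 kcal/mol, is smaller than that of partner A, 11.4 kcal/mol. Against this cost stands an electronic interaction energy of -13.1 kcal/mol between the two distorted partners at the transition state at B3LYP-D3(BJ)/def2-SVP in the gas phase. Between the two ends of the step lies a -33.7 kcal/mol reaction energy in electronic energy between the separate, relaxed molecules of the two sides at ωB97M-V/def2-TZVP//B3LYP-D3(BJ)/def2-SVP in the gas phase. The climb to the transition state comes out as a barrier in electronic energy above the separated molecules at ωB97M-V/def2-TZVP//B3LYP-D3(BJ)/def2-SVP in the gas phase that comes to 5.4 kcal/mol. The blind forecast of 10.0 kcal/mol for the barrier in electronic energy above the separated molecules at ωB97M-V/def2-TZVP//B3LYP-D3(BJ)/def2-SVP in the gas phase came out 4.6 kcal/mol too high.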